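`FC(F)(F)[C:6]1=[C:5](c2ccccc2Cl)[CH2:3][N:1]=[N:2][CH2:9]1>>FC(F)(F)[C:6]([C:5](c1ccccc1Cl)=[CH2:3])=[CH2:9].[N:1]#[N:2]` is the 2-chlorophenyl member and `FC(F)(F)[C:6]1=[C:5](c2ccccn2)[CH2:3][N:1]=[N:2][CH2:9]1>>FC(F)(F)[C:6]([C:5](c1ccccn1)=[CH2:3])=[CH2:9].[N:1]#[N:2]` is the 2-pyridyl member.

Read from left to right, both reactions drawn here are of one class: each is a retro-Diels-Alder loss of dinitrogen from a 3,6-dihydropyridazine to a diene.

Same in both: a six-membered ring of four carbons and two adjacent nitrogens, with one double bond between two of the carbons and one between the two nitrogens. Labels, for my own use later: N1 and N2 are the nitrogens. C3 and C9 are the methylene carbons, C3 bonded to N1 and C9 bonded to N2. C5 and C6 are the alkene carbons, bonded to each other, with C5 joined to C3 and C6 joined to C9. A trifluoromethyl group stands on C6 in both members.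

Two bonds break, C3-N1 and C9-N2, and no new bond joins atoms that were apart. In the same step, N2-N1 rises to a triple bond, C3-C5 rises to a double bond, C6-C9 rises to a double bond, and C5-C6 drops to a single bond. The products are dinitrogen, from N1 and N2, and an open-chain diene with C3 and C9 as its methylene ends.

The one changed group stands on C5: the 2-chlorophenyl member carries a 2-chlorophenyl ring there, and the 2-pyridyl member a 2-pyridyl ring. C5 is in neither broken bond; it stands next to C3, one end of C3-N1. In the ring on C5, the atom adjacent to the attachment carbon is a chlorine-bearing carbon in the 2-chlorophenyl member and a ring nitrogen in the 2-pyridyl member.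

The barriers are told in electronic energy, in the gas phase; the energies at both levels rest on the geometries optimised at B3LYP-D3(BJ)/def2-SVP; the two barriers have one kind of zero: the reactant at its lowest located minimum; gaps of 1.0 kcal/mol or less are left uncalled.

At B3LYP/def2-SVP the barrier is 11.7 kcal/mol for the 2-chlorophenyl member and 13.2 kcal/mol for the 2-pyridyl member: the 2-chlorophenyl member has the lower one, by 1.5 kcal/mol.

The 2-chlorophenyl member's barrier stands at 10.8 kcal/mol and the 2-pyridyl member's at 13.0 kcal/mol at B3LYP-D3(BJ)/def2-SVP; between the two lies a gap of 2.2 kcal/mol, the 2-chlorophenyl member being the lower.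

The barriers move by -0.9 kcal/mol for the 2-chlorophenyl member and by -0.2 kcal/mol for the 2-pyridyl member between B3LYP/def2-SVP and B3LYP-D3(BJ)/def2-SVP; with its sign, as the 2-pyridyl member's barrier less the 2-chlorophenyl member's, the gap reads +1.5 kcal/mol and then +2.2 kcal/mol: a move of 0.7 kcal/mol.

Across 315 counted pairs of 253 reactions in this class, the same change of level moves a barrier by 0.4 kcal/mol in the median and a pair's gap by 0.3 kcal/mol, sizes without sign; eight of ten gaps move by 0.8 kcal/mol or less; 159 of the pairs have a gap that is called at B3LYP/def2-SVP: at B3LYP-D3(BJ)/def2-SVP the order is kept in 128 of these, turned round in 1 and too close to call in 30; this pair is among those counted.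

When a further pair of the class is taken up, the gap at B3LYP/def2-SVP carries over to B3LYP-D3(BJ)/def2-SVP as it is, within 0.8 kcal/mol in eight cases of ten; against a gap's 0.3 kcal/mol, a barrier's own median move is 0.4 kcal/mol: more, but not twice as much; these numbers are on the change of level alone, not on how true either level is.

Worked on this pair: a move of 0.7 kcal/mol, within the 0.8 kcal/mol that eight of ten keep; the order of the two holds, with the 2-chlorophenyl member the lower at B3LYP/def2-SVP as at B3LYP-D3(BJ)/def2-SVP.

How often such an estimate holds was counted on some computed cases of the class; for further cases it may hold less often.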